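`[RhH2+:6]<-1<-2(<-[P:4](C(C)C)(C(C)C)CC[P:1]2(C(C)C)C(C)C)(<-[CH2:3]=[CH:5]1c1c(-c2c(nc(N)nc2)C2CC2)ccnc1)<-[OH]C`

Next to Rh6 we find H6, a further hydride, the alkene carbons C3 and C5, and the phosphorus atoms P1 and P4, each carrying isopropyl groups. We put the whole step on the board and start reading. `[RhH2+:6]<-1<-2(<-[P:4](C(C)C)(C(C)C)CC[P:1]2(C(C)C)C(C)C)(<-[CH2:3]=[CH:5]1c1c(-c2c(nc(N)nc2)C2CC2)ccnc1)<-[OH]C>>[RhH+:6]<-1([C@@H:5]([CH3:3])c2cnccc2-c2c(nc(nc2)N)C2CC2)(<-[P:1](C(C)C)(C(C)C)CC[P:4]1(C(C)C)C(C)C)<-[OH]C`

Behind energies and geometries stands the neural network potential OrbMol v2. Let us begin with the notation on the board. An arrow in the drawing shows a ligand atom that lends electrons to the metal, and arrows from neighbouring carbons stand for one side-on hold. At the start Rh6 holds bis(diisopropylphosphino)ethane and methanol. Further out, C5 carries a pyridine ring, and the pyridine carbon beside that attachment holds a pyrimidine ring with an amino group and a cyclopropyl group. Both rings ride along at the edge of the drawing, away from Rh6.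

Now we follow the atoms that move. What happens here is a hydride shift from a cationic rhodium dihydride to the end carbon of a bound alkene. C3-H6 forms, and Rh6-H6 and Rh6-C3 pass into an agostic contact. In the end drawing, C5 stays bonded to Rh6, C3 carries the former H6 as a methyl carbon, and the further hydride remains on the metal. This is a single step of the cycle, from a complex treated as formed.

The drawing leaves us some questions. What total charge does this complex carry, and does anything balance it? The whole is a cation with one charge, taken without a counterion. How many ligand arrangements did the calculation cover? One arrangement of the ligands was computed. Does the alkene have to turn before H6 can reach C3? The alkene starts lined up with the bond from Rh6 to H6, so no turn is in the barrier. What becomes of H6 and C3 after the transfer? The drawing leaves it out, but at the end H6 and C3 are still held by Rh6, an agostic contact.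

We take the shape at the three points, beginning at the metal. Rh6-H6 goes from 1.57 Å in the first minimum to 1.62 Å at the saddle point and to 1.84 Å in the second minimum, and Rh6-C3 is 2.24 Å in the first minimum, 2.23 Å at the saddle point and 2.31 Å in the second minimum. C3-H6 is 1.19 Å in the second minimum, and no length is given for C3-H6 at the saddle, where the method is less certain. The angle Rh6-H6-C3 moves from 75° in the first minimum to about 90° in the transition structure and to 97° in the second minimum. Along the alkene carbons, C5-C3 moves from 1.38 Å in the first minimum to 1.42 Å in the transition structure and to 1.49 Å in the second minimum. Rh6-C5 runs from 2.17 Å at the saddle point to 2.08 Å in the second minimum. On the phosphorus side, Rh6-P4 moves from 2.40 Å in the first minimum to 2.35 Å in the transition structure and to 2.25 Å in the second minimum, and Rh6-P1 runs from 2.27 Å in the first minimum to 2.31 Å at the saddle and to 2.35 Å in the second minimum.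

We turn to the energies. OrbMol v2 approximates ωB97M-V/def2-TZVPD, and a small network trained at this level on like steps corrected the electronic energies. The electronic energies include no zero-point energy, while a hydrogen moves in this step. Gas-phase electronic energy is meant, measured from the starting form. On the board we write a 2.5 kcal/mol barrier. The path was traced from a single initial conformer. The end lies 2.7 kcal/mol below the start. Beside it we write a return barrier of 5.2 kcal/mol. In one direction, forward or back, the barrier is near the error of the method.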